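Read from the structures, a boron atom bearing two methanesulfonate groups sits on the carbon next to a ketone carbonyl: `CS(=O)(=O)O[B:4](OS(C)(=O)=O)[CH2:6][C:2](C)=[O:9]>>CS(=O)(=O)O[B:4](OS(C)(=O)=O)[O:9][C:2](C)=[CH2:6]`.

The step drawn here, read from left to right, is a 1,3-shift of boron from carbon to oxygen in an alpha-boryl ketone.

In the reactant the boron atom B4 bears three groups: two methanesulfonate groups, each joined to it through an oxygen atom, and the methylene carbon C6. C6 carries two hydrogens and links B4 to the carbonyl carbon C2. C2 bears a methyl group and is doubly bonded to the carbonyl oxygen O9. The chain from boron to oxygen reads B4, C6, C2, O9, four atoms in a row, and B4 and O9 share no bond in the reactant. Each methanesulfonate group has a sulfur atom bearing a methyl group and two further oxygen atoms, and no bond of either group changes in this step. No atom carries a formal charge in either structure as drawn, and the two structures hold the same atoms.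

Four bonds change in the step. B4-O9 forms and B4-C6 breaks. C6-C2 rises to a double bond, and C2-O9 drops to a single bond. No bond to hydrogen forms or breaks, and the methyl group on C2 keeps its place. In the product, B4 bears three oxygen atoms and no carbon, O9 links B4 to C2, and C6 is the methylene end of a carbon-carbon double bond.

Both barriers count from the reactant at its lowest located minimum, at B3LYP-D3(BJ)/def2-SVP in the gas phase, with geometries and harmonic frequencies of that level; in this class one molecule passes through the saddle point. Added here is the change in zero-point energy, the energy that a molecule's vibrations keep even at absolute zero. This reaction's barrier: 16.2 kcal/mol in electronic energy, 15.5 kcal/mol with zero-point energy; the correction is -0.7 kcal/mol. Four in five of 59 counted reactions of the class show a correction from -2.0 kcal/mol to -0.1 kcal/mol, median -0.8 kcal/mol. What to try on a further reaction of the class: take off 0.8 kcal/mol, allow a margin of 1.2 kcal/mol; at least four cases in five stayed inside that. What the median correction gives here, 15.4 kcal/mol, misses the computed 15.5 kcal/mol by 0.1 kcal/mol: inside the margin.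

How often such an estimate holds was counted on some computed cases of the class; for further cases it may hold less often.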